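`[CH:9]#[N+:7][CH2-:1].N#CC[N:4]=[CH2:5]>>N#CC[N:4]1[CH2:1][N:7]=[CH:9][CH2:5]1`

`[CH:9]#[N+:7][CH2-:1].FC(F)(F)[N:4]=[CH2:5]>>FC(F)(F)[N:4]1[CH2:1][N:7]=[CH:9][CH2:5]1`

The pair shown is made of two reactions of a single class: from left to right as drawn, a 1,3-dipolar cycloaddition of a nitrile ylide to an imine each time.

Same in both reactions: the left-hand side holds the nitrile ylide, with C9 triply bonded to N7, a plus charge on N7 and a minus charge on C1. Beside it stands an imine, with N4 doubly bonded to the methylene carbon C5. The right-hand side is a single uncharged molecule with a five-membered ring. Going round that ring, the atoms run N4, C1, N7, C9, C5. Two bonds form: C9-C5 and C1-N4. C5-N4 drops to a single bond. The triple bond of the ylide stands as a double bond in the ring, and both formal charges are gone. The one change of group is on N4: the cyanomethyl member carries a cyanomethyl group there, the trifluoromethyl member a trifluoromethyl group. On the left that group sits on the imine nitrogen, on the right on the ring nitrogen, so on both sides it stands directly on an atom whose bonds change.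

What is compared throughout is the reaction energy at B3LYP-D3(BJ)/def2-SVP in the gas phase; a difference of 1.0 kcal/mol or less is too close to call; above that, the lower reaction energy is the more negative or less positive one; right-hand side less left-hand side, taken between the separate, relaxed molecules of the two sides: that is either member's reaction energy; the same structures, optimised at B3LYP-D3(BJ)/def2-SVP, are used for both kinds of energy, and the harmonic frequencies come from that level; in the free energies the temperature is 298.15 K and each molecule is an ideal gas at 1 atm; both reactions join two molecules into one; the entropy lost with the free motion of two molecules enters only the free energy, with a plus sign.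

The cyanomethyl member has a reaction energy of -64.2 kcal/mol in electronic energy, the trifluoromethyl member one of -68.9 kcal/mol; the difference comes to 4.7 kcal/mol, and the lower value belongs to the trifluoromethyl member.

Taken in free energy, the reaction energy is -45.5 kcal/mol in the cyanomethyl member's case and -50.3 kcal/mol in the trifluoromethyl member's: a difference of 4.8 kcal/mol, and the trifluoromethyl member lies lower.

The trifluoromethyl member's reaction energy less the cyanomethyl member's equals the energy of an exchange on paper, in which the trifluoromethyl member's reaction runs forwards and the cyanomethyl member's backwards.

The cyanomethyl member's reaction energy shifts by +18.7 kcal/mol between electronic energy and free energy; the trifluoromethyl member's shifts by +18.6 kcal/mol: the difference goes from -4.7 kcal/mol to -4.8 kcal/mol, a change of 0.1 kcal/mol.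

From 41 reactions of this class 41 pairs were formed and counted: 0.3 kcal/mol is the median size of a difference's change, 19.2 kcal/mol that of a reaction energy's shift; in eight pairs out of ten the change is 0.5 kcal/mol or less; of 35 pairs with a lower member in electronic energy, that member is still the lower in free energy in 32, the other one in none, and the call is too close in 3; this pair was itself counted.

For a pair of the class that was not counted, carry the difference in electronic energy over unchanged; eight times out of ten the difference in free energy lies within 0.5 kcal/mol of that; the lower member stays the lower in 32 of 35 pairs that can be ranked; one reaction energy alone shifts by 19.2 kcal/mol in the median, at least double the 0.3 kcal/mol of a difference; the counts compare one setting with the other and give no verdict on the harmonic treatment.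

This pair: a change of 0.1 kcal/mol in the difference, within the 0.5 kcal/mol that covers eight pairs in ten; the ranking is the same both times: the trifluoromethyl member lies lower in electronic energy and in free energy.

How often such an estimate holds was counted on some computed cases of the class; for further cases it may hold less often.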